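`C[C@H:8](c1ccccn1)/[CH:3]=[CH:6]\[CH:4]=[CH2:2]`

As someone who might have to make this compound, I look at C8 first. In `C[C@H:8](c1ccccn1)/[CH:3]=[CH:6]\[CH:4]=[CH2:2]` it carries four different groups: a methyl group, a pyridyl ring, the hydrogen H8 and a diene chain attached through C3. The chain runs C3, C6, C4, C2, with double bonds at C3-C6 and C4-C2, and the C3-C6 double bond is drawn cis. C3, C6 and C4 each carry one hydrogen, and C2 is a methylene end. The methyl group and the pyridyl ring stand right next to the bond that has to break, yet none of their own bonds appears among those that change. The second starting structure, `C=C/C=C\[C@@H](C)c1ccccn1`, is the mirror image of the first, but the hand is arbitrary: either enantiomer can take either of the two paths that follow.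

On both paths H8 moves from C8 to C2. H8-C8 breaks and H8-C2 forms, while C8-C3 rises to a double bond, C3-C6 drops to a single bond, C6-C4 rises to a double bond and C4-C2 drops to a single bond. The list of bonds is the same on both paths, and what separates them is the product. The ZZ-alkenes path ends at `[CH3:2]/[CH:4]=[CH:6]\[CH:3]=[C:8](\C)c1ccccn1`, with the pyridyl ring cis to C6 across the new C8-C3 double bond and the methyl group trans. The EZ-alkenes path ends at `[CH3:2]/[CH:4]=[CH:6]\[CH:3]=[C:8](/C)c1ccccn1`, with the methyl group cis to C6 and the pyridyl ring trans.

From the structures alone, one would expect the two groups on C8 to take different places as H8 crosses over. The forecaster reasoned that one group would have to sit in an inner position near the diene end and the other in an outer position. It reasoned that the inner group would end up cis to C6. The forecaster inferred that the inner group would be the pyridyl ring on the ZZ-alkenes path and the methyl group on the EZ-alkenes path. The forecaster argued that an inner pyridyl ring would press on the hydrogens on C2 and C4. It reasoned that the ring would also twist and lose its overlap with the developing p orbital at C8. An outer pyridyl ring should lie roughly in the plane of the forming diene and keep that overlap. The forecaster assumed that a methyl group would tolerate the inner site. The forecaster expected that the EZ-alkenes path would have the lower barrier.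

For the energies from here on, barriers are counted from the reactant at its lowest located minimum; unless something else is named they are given in electronic energy, in the gas phase, at ωB97M-V/def2-TZVP//B3LYP-D3(BJ)/def2-SVP. The blind forecast that the EZ-alkenes path would have the lower barrier does not hold: the barrier in electronic energy above the reactant at its lowest located minimum at ωB97M-V/def2-TZVP//B3LYP-D3(BJ)/def2-SVP in the gas phase on the ZZ-alkenes path, 38.0 kcal/mol, and that on the EZ-alkenes path, 37.4 kcal/mol, are about the same.

Now to the transition states themselves. Charges are IAO charges and bond orders are Wiberg bond orders in the IAO basis, at B3LYP-D3(BJ)/def2-SVP. Take the moving hydrogen on the ZZ-alkenes path: H8-C2 at the ZZ-alkenes transition state, 1.44 Å, and H8-C8, 1.45 Å, are about the same. In terms of progress, at the ZZ-alkenes transition state, H8-C8 and H8-C2 are about equally far along. Turning to the EZ-alkenes path, H8-C2 at the EZ-alkenes transition state, 1.44 Å, and H8-C8, 1.42 Å, are about the same. Measured by the progress of its two bonds to hydrogen, H8-C8 and H8-C2 are about equally far along at the EZ-alkenes transition state. As to where the saddle point falls between reactant and product, the transition state is central in both paths.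

With both saddle points in view, the barriers can be put side by side. The barrier in electronic energy above the reactant at its lowest located minimum at ωB97M-V/def2-TZVP//B3LYP-D3(BJ)/def2-SVP in the gas phase of the EZ-alkenes path and that of the ZZ-alkenes path lie 0.6 kcal/mol apart, which counts as about the same. The EZ-alkenes path and the ZZ-alkenes path lie too close to name a winner. Atom by atom, the two paths are about the same in the H8-C2 distance, the H8-C8 distance, the charge on H8, the charge on C8 and the charge on C2, all at the transition state.

A remaining question for anyone planning this shift is where each product sits against its reactant. The calculation has a reaction energy on the ZZ-alkenes path of -3.7 kcal/mol in electronic energy between the separate, relaxed molecules of the two sides at ωB97M-V/def2-TZVP//B3LYP-D3(BJ)/def2-SVP in the gas phase. Beside it stands a reaction energy on the EZ-alkenes path of -4.7 kcal/mol in electronic energy between the separate, relaxed molecules of the two sides at ωB97M-V/def2-TZVP//B3LYP-D3(BJ)/def2-SVP in the gas phase. A second pair of barriers can be set next to the first: the barrier in electronic energy above the reactant at its lowest located minimum at B3LYP-D3(BJ)/def2-SVP in the gas phase on the ZZ-alkenes path, 33.1 kcal/mol, and that on the EZ-alkenes path, 32.8 kcal/mol, are about the same.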